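`C[SiH:5](C)[CH2:8][CH:1]=[O:2]>>C[SiH:5](C)[O:2][CH:1]=[CH2:8]`

`CCC(=O)[C:1](=[O:2])[CH2:8][SiH:5](C)C>>CCC(=O)[C:1]([O:2][SiH:5](C)C)=[CH2:8]`

The two reactions drawn here belong to one class: read from left to right, each is a 1,3-shift of a silyl group from carbon to oxygen.

The single change between the two structures is the group on C1: a hydrogen in the hydrogen member, a propanoyl group in the propanoyl member. The hydrogen member's reactant is an aldehyde. C1 is the carbonyl carbon, double-bonded to O2 and joined to the methylene carbon C8, and C8 carries the silyl group, with Si5 holding two methyl groups and one hydrogen. The propanoyl member's reactant has the same chain, but C1 is a ketone carbon bonded directly to the carbonyl carbon of the propanoyl group, giving a diketone with its two carbonyl groups adjacent. In both members Si5-O2 forms and Si5-C8 breaks; C1-O2 drops to a single bond and C8-C1 rises to a double bond. The varied group sits on C1, an atom that keeps its three neighbours, right next to O2 and C8, the two atoms that gain or lose a bond to silicon. The hydrogen member's product is a silyl enol ether ending in the methylene C8. The propanoyl member's product is a silyl enol ether too, with the propanoyl group still on C1.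

Both kinds of energy rest on the geometries computed at B3LYP-D3(BJ)/def2-SVP, and the harmonic frequencies are computed there too; either member's barrier starts from the reactant at its lowest located minimum; no lower barrier is named where the two lie within 1.0 kcal/mol; the level B3LYP-D3(BJ)/def2-SVP and the gas phase apply to every barrier here; the free energies are for 298.15 K, each molecule taken as an ideal gas at 1 atm. In electronic energy, the hydrogen member has a barrier of 35.0 kcal/mol and the propanoyl member one of 36.3 kcal/mol; the gap is 1.3 kcal/mol, and the lower barrier is the hydrogen member's. In free energy one finds a barrier of 35.3 kcal/mol for the hydrogen member and of 35.8 kcal/mol for the propanoyl member, a gap of 0.5 kcal/mol: too close to call. The barriers move by +0.3 kcal/mol for the hydrogen member and by -0.5 kcal/mol for the propanoyl member between electronic energy and free energy: the gap (the propanoyl member's barrier less the hydrogen member's) goes from +1.3 kcal/mol to +0.5 kcal/mol and so moves by 0.8 kcal/mol. With 196 pairs of 185 reactions of this class counted, the sizes of the moves have these medians: 0.4 kcal/mol for a barrier, 0.5 kcal/mol for a gap; for eight of ten gaps the move is 0.9 kcal/mol or less; 127 of the pairs have a gap that is called in electronic energy: in free energy the order is kept in 105 of these, turned round in none and too close to call in 22; this pair is among those counted. Where a further pair of the class comes in, the gap in free energy is estimated as the gap in electronic energy, plus or minus 0.9 kcal/mol in eight cases of ten; a barrier by itself moves by 0.4 kcal/mol in the median, no further than a gap (0.5 kcal/mol); how true the harmonic treatment is lies outside these numbers. Here the gap moves by 0.8 kcal/mol, which is within the allowance of 0.9 kcal/mol; the order of the two is called in electronic energy and too close to call in free energy.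

How often such an estimate holds was counted on some computed cases of the class; for further cases it may hold less often.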